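Which groups sit on the reacting atoms, and which stand next to them, in `C[C:2]1=[C:5](c2ccccc2Cl)[CH2:6][S:4](=O)(=O)[CH2:3]1>>C[C:2]([C:5](c1ccccc1Cl)=[CH2:6])=[CH2:3].O=[S:4]=O`?

The step drawn here, read from left to right, is a cheletropic loss of sulfur dioxide from a 3-sulfolene to a diene.

What does the reactant hold? It is a five-membered ring of four carbons and one sulfur, with one carbon-carbon double bond in it. The sulfur, S4, carries two oxygens, each drawn with a double bond, and its two ring neighbours are C3 and C6.

What sits on the carbons? C3 and C6 are methylene groups, each with two hydrogens and each bonded to S4. C2 and C5 are the two alkene carbons, joined by the ring double bond. C2 bears a methyl group and is bonded to C3. C5 bears a chlorophenyl ring and is bonded to C6. The chlorine of that ring stands in the ortho position, on the ring carbon next to the one bonded to C5. The two alkene carbons thus differ in their groups: methyl on one, chlorophenyl on the other.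

Which bonds change? Two bonds break, C6-S4 and C3-S4, and S4 is set free with both its oxygens as sulfur dioxide. C6-C5 rises to a double bond. C2-C3 rises to a double bond. C5-C2 drops to a single bond. No hydrogen changes its place, and every carbon-carbon link of the product is already drawn in the reactant.

What is new in the product? It is an open chain with two double bonds, and C3 and C6 are now terminal methylene ends that bear no sulfur.

B3LYP-D3(BJ)/def2-SVP, gas phase, for energies, geometries and harmonic frequencies alike; in this class one molecule passes through the saddle point, and both barriers count from the reactant at its lowest located minimum.

Vibrations keep half a quantum each even at absolute zero: the zero-point energy; its change on the way to the saddle point goes into the barrier.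

This reaction's barrier: 19.9 kcal/mol in electronic energy, 18.0 kcal/mol with zero-point energy; the correction is -1.9 kcal/mol.

488 reactions counted for the class: a median correction of -2.0 kcal/mol, four in five between -2.2 kcal/mol and -1.7 kcal/mol.

Among these reactions a correction of -2.0 kcal/mol brought the electronic barrier to the one with zero-point energy, within a margin of 0.3 kcal/mol, in at least four cases in five.

What the median correction gives here, 17.9 kcal/mol, misses the computed 18.0 kcal/mol by 0.1 kcal/mol: inside the margin. This step's electronic barrier is better taken from ωB97M-V/def2-TZVP, which on the same geometries gives 35.0 kcal/mol.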